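`O=[C:5]=[C:4](F)F.Cl[C:3]#[CH:6]`

Two fluorines on C4 and a chlorine on C3 stand at the reacting carbons as drawn: `O=[C:5]=[C:4](F)F.Cl[C:3]#[CH:6]>>O=[C:5]1[C:4](F)(F)[C:3](Cl)=[CH:6]1`. As drawn, from left to right, this step is a [2+2] cycloaddition of a ketene with an alkyne to a cyclobutenone. In difluoroketene, C5 carries the oxygen by a double bond and has a second double bond to C4. Chloroacetylene is the alkyne: a triple bond joins C3 to C6, and C6 bears the one hydrogen. Two new bonds join the molecules: C4-C3 forms, and C5-C6 forms. C4-C5 drops to a single bond, and C6-C3 drops to a double bond. New in the product is a four-membered carbon ring of C3, C4, C5 and C6, where C5 is the carbonyl carbon, and C4 now bears four single bonds. Electronic energies in the gas phase, barriers from the separated molecules; both levels on geometries from B3LYP-D3(BJ)/def2-SVP. +0.4 kcal/mol: by so much this step's barrier moves from M06-2X/def2-TZVP, 10.5 kcal/mol, to ωB97M-V/def2-TZVP, 10.9 kcal/mol. The class's own record, 73 steps computed alike: a median move of -0.7 kcal/mol, eight of ten from -1.5 kcal/mol to +0.1 kcal/mol: this step lies over the upper end of that span. Here the allowance outweighs the class's median move, -0.7 kcal/mol; for a next step computed alike expect the barrier at ωB97M-V/def2-TZVP within 0.8 kcal/mol of its barrier at M06-2X/def2-TZVP plus the class's median: in the class itself that held for eight of ten or more of the steps. Left as it stands, this step's 10.5 kcal/mol at M06-2X/def2-TZVP lies 0.4 kcal/mol from its barrier at ωB97M-V/def2-TZVP; the class's median added gives a sum of 9.8 kcal/mol, 1.1 kcal/mol away: outside the allowance; for this one step adding the median widens the miss. This step is itself among the 73 steps counted.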